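The question is how high the barrier of the step `CC(C)[S@@:8](=[O:7])[S:9][CH2:2]c1cccc(Cl)c1>>CC(C)[S:8][OH:7].Clc1cccc([CH:2]=[S:9])c1` lies and what its transition state looks like.

The forecaster could see the structures, the bonds that change, the level and the medium; it could see no number of the calculation. As drawn, from left to right, this step is a syn elimination of a thiosulfinate over five centres, giving a thiocarbonyl compound and a sulfenic acid. The reactant carries an isopropyl group on S8. S8 bears the double-bonded oxygen O7 and is joined by a single bond to S9. S9 is joined to C2, a benzylic carbon that holds H2 and an aryl ring with a chlorine in the meta position. The two products as drawn are `CC(C)[S:8][OH:7]` and `[S:9]=[CH:2]c1cccc(Cl)c1`. H2-O7 forms, while H2-C2 and S9-S8 break. C2-S9 rises to a double bond, and S8-O7 drops to a single bond. The reacting atoms C2, H2, O7, S8 and S9 form a ring of five atoms at the transition state.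

The forecaster pictured O7 as an internal base taking H2 from C2. It reasoned that the aryl ring would stabilise the character developing at C2. It thought the meta chlorine should help slightly in the same direction by making H2 a little more acidic. The forecaster argued that S9-S8 would be weak beside a carbon-carbon bond, so that breaking it alongside the hydrogen transfer should cost less than in a hydrocarbon case. It expected some further help from conjugation of the thiocarbonyl product with the ring. The forecaster inferred a value for the free-energy barrier from these points. For the geometry, the forecaster expected H2 to stand roughly midway between C2 and O7. It guessed a length for H2-C2 and a length for H2-O7. It concluded that the transition state would be central.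

Now to the calculation, beginning with the saddle point itself. The optimised structure has a single imaginary frequency of 1326i cm-1. Of the stretching of the three forming and breaking bonds in the imaginary mode, H2-C2 makes up 51%. Of the stretching of the three forming and breaking bonds in the imaginary mode, H2-O7 makes up 49%. Of the stretching of the three forming and breaking bonds in the imaginary mode, S9-S8 makes up 0%. The atoms of the ring's carbon-sulfur edge and the migrating hydrogen define an angle H2-C2-S9-S8 of 2° at the transition state.

The lengths come next, bond by bond. The carbon end of the transfer starts from H2-C2 at 1.10 Å at the reactant end of the path, and the saddle point has H2-C2 at 1.37 Å at the transition state. The forecast of 1.35 Å for H2-C2 came out 0.02 Å too short, which counts as a hit. The oxygen end of the transfer has H2-O7 at 0.98 Å at the product end of the path, and the saddle point has H2-O7 at 1.23 Å at the transition state. The forecast of 1.30 Å for H2-O7 came out 0.07 Å too long, which counts as a hit. The sulfur-sulfur bond has S9-S8 at 2.22 Å at the reactant end of the path and S9-S8 at 2.54 Å at the transition state.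

Charges are IAO charges and bond orders are Wiberg bond orders in the IAO basis, at B3LYP-D3(BJ)/def2-SVP. With these definitions the saddle point has H2-C2 with a bond order of 0.43 at the transition state, H2-O7 with a bond order of 0.45 and S9-S8 with a bond order of 0.46. The two bonds inside the ring that are drawn with a change of multiplicity stand with C2-S9 with a bond order of 1.30 and S8-O7 with a bond order of 1.11. Set against the two ends of the path, H2-C2 stands at 55% of its change in bond order, H2-O7 stands at 52% of its change in bond order, and S9-S8 stands at 47% of its change in bond order. H2-C2 and H2-O7 are about equally far along at the transition state, and the structure has a synchronicity of 0.96 at the transition state. Along the path H2-C2 and H2-O7 change together, and along the path the bonds change in one stage. The three forming and breaking bonds have made 52% of their change in bond order on average at the transition state. The blind forecast that the transition state would be central holds: the saddle point is central.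

The charges are compared atom by atom, each at the reactant end and at the saddle point. The migrating atom has H2 with a charge of 0.16 e at the reactant end of the path and H2 with a charge of 0.25 e at the transition state. The oxygen has O7 with a charge of -0.81 e at the reactant end of the path and O7 with a charge of -0.65 e at the transition state. The sulfur bonded to that oxygen has S8 with a charge of 0.92 e at the reactant end of the path and S8 with a charge of 0.68 e at the transition state. On the benzylic side, the carbon has C2 with a charge of -0.32 e at the reactant end of the path and C2 with a charge of -0.37 e at the transition state. Its sulfur neighbour has S9 with a charge of -0.09 e at the reactant end of the path and S9 with a charge of -0.04 e at the transition state.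

Energies remain, and unless the sentence names something else, read every energy as free energy (harmonic, 1 M) at ωB97M-V/def2-TZVP on geometries from B3LYP-D3(BJ)/def2-SVP in the gas phase and every barrier as measured from the reactant at its lowest located minimum. For the overall step the computed value is an 8.3 kcal/mol reaction energy at ωB97M-V/def2-TZVP//B3LYP-D3(BJ)/def2-SVP in the gas phase, in free energy (harmonic, 1 M), between the separate, relaxed molecules of the two sides. The climb to the saddle point comes out as a barrier of 22.5 kcal/mol at ωB97M-V/def2-TZVP//B3LYP-D3(BJ)/def2-SVP in the gas phase, in free energy (harmonic, 1 M), above the reactant at its lowest located minimum. The blind forecast of 28.0 kcal/mol for the barrier in free energy (harmonic, 1 M) above the reactant at its lowest located minimum at ωB97M-V/def2-TZVP//B3LYP-D3(BJ)/def2-SVP in the gas phase came out 5.5 kcal/mol too high.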